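On seeing `O=[CH:8][O:5][NH:1][OH:4]`, the forecaster thought of a formyl group that would move from one oxygen to the other. The drawn structures say what has to happen. C8-O4 forms, C8-O5 breaks, N1-O4 breaks, and the fragments that leave are `O=[CH:8][OH:4]` and `[O:5]=[NH:1]`. The reacting atoms C8, O5, N1 and O4 form a ring of four atoms at the transition state.

What would a barrier for such a step depend on? The forecaster reasoned that the nitrogen-oxygen bond to the hydroxyl group should be weak and cheap to stretch. It reasoned that the carbonyl carbon would accept the incoming oxygen readily, so that the new bond should begin to pay for itself soon. Against this, the forecaster argued that a four-membered arrangement with poor orbital alignment would keep the barrier up. The forecaster concluded that the balance of these effects should decide the height.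

And the geometry? The forecaster pictured the hydroxyl oxygen still distant from a carbonyl carbon that would only be starting to pyramidalise. It expected the nitrogen-oxygen bond to be stretched to an intermediate degree. The forecaster assumed that the step would release much energy, so that the saddle point should not lie close to the products. The forecaster judged that the transition state would lie midway.

Now to what has to be known, item by item. The question that comes up at once is where the incoming oxygen stands when the energy is at its maximum. The optimised saddle point has C8-O4 at 1.80 Å at the transition state, against C8-O4 at 1.34 Å at the product end of the path. On this distance, the blind forecast of 1.90 Å for C8-O4 at the transition state came out 0.10 Å too long, which counts as a hit.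

How far has the bond from nitrogen to the hydroxyl oxygen been pulled out? The starting structure has N1-O4 at 1.39 Å at the reactant end of the path, and the saddle point has N1-O4 at 1.83 Å at the transition state. The forecast of 1.70 Å for N1-O4 came out 0.13 Å too short, which counts as a hit.

The third bond of the ring is the one from the carbonyl carbon to the ester oxygen. It starts with C8-O5 at 1.35 Å at the reactant end of the path. How does it stand beside the new bond to the same carbon? In the calculation, C8-O4 at the transition state, 1.80 Å, and C8-O5, 1.80 Å, are about the same.

Lengths alone do not tell how much of a bond is left. A word on definitions is needed here: charges are IAO charges and bond orders are Wiberg bond orders in the IAO basis, at B3LYP-D3(BJ)/def2-SVP. By that measure C8-O4 has covered 43% of the way to its product bond order at the transition state, and C8-O5 has covered 62% of the way to its product bond order. N1-O4 has covered 49% of the way to its product bond order. The bond that stays in the nitroxyl fragment shows an N1-O5 bond order of 1.42. One more figure covers the ring as a whole: on average the three forming and breaking bonds stand at 51% of their change in bond order. As to where the saddle point lies between the two ends, the blind forecast that the transition state would be central holds: the saddle point is central.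

Does the path hold any pause between the two minima? The computed profile answers that the path has a single stage.

What remains is the energy, and an energy needs its convention stated: what follows is electronic energy at ωB97M-V/def2-TZVP on geometries from B3LYP-D3(BJ)/def2-SVP in the gas phase wherever nothing else is named, with each barrier counted from the minimum at the reactant end of the path. How do the two ends of the path compare? The calculation finds a -3.2 kcal/mol reaction energy in electronic energy between the minima at the two ends of the path at ωB97M-V/def2-TZVP//B3LYP-D3(BJ)/def2-SVP in the gas phase. At this level and between these minima, the step releases less energy than the forecaster assumed. How high is the climb to the four-membered ring? The saddle point stands for a barrier in electronic energy above the minimum at the reactant end of the path at ωB97M-V/def2-TZVP//B3LYP-D3(BJ)/def2-SVP in the gas phase that comes to 56.8 kcal/mol. Concerning that height, the blind forecast of 33.0 kcal/mol for the barrier in electronic energy above the minimum at the reactant end of the path at ωB97M-V/def2-TZVP//B3LYP-D3(BJ)/def2-SVP in the gas phase came out 23.8 kcal/mol too low.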